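On seeing `[CH2:4]=[CH:3]/[CH:2]=[C:9](\[CH:6]=[CH2:5])C(OC)OC` and `COC(OC)[C:9]1=[CH:6][CH2:5][CH2:4][CH:3]=[CH:2]1`, the forecaster thought of a ring closure in which the two methylene ends of a conjugated chain meet. The structures as drawn say this much. Six carbons, C4, C3, C2, C9, C6 and C5, carry three alternating double bonds in the open chain. C4-C5 forms, and a six-membered ring with two double bonds results. C3-C2 rises to a double bond, and C9-C6 rises to a double bond. C4-C3 drops to a single bond, C2-C9 drops to a single bond, and C6-C5 drops to a single bond. The dimethoxymethyl group stands on C9, in the middle of the chain.

How high would the barrier be? The forecaster reasoned that the group on C9 cannot reach the chain ends by conjugation, so it should have only a mild influence. It expected that influence to push the barrier up a little. The forecaster thought the greater cost would lie in pulling the chain from its extended shape into the coiled one that brings C4 and C5 near each other. The forecaster assumed a typical value for an unsubstituted chain of this kind and expected both effects to add to it.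

What would the transition state look like? The forecaster argued that a sigma bond replaces a pi bond, so the step should release energy and the saddle point should not be very product-like. It expected the chain ends still to stand apart compared with a finished single bond. The forecaster judged that the activation would nonetheless be considerable, and it guessed a transition state that is neither early nor late but central.

Now the calculation, beginning with the geometry. How close are the two methylene carbons at the saddle point? The optimised structure has C4-C5 at 2.28 Å at the transition state, against C4-C5 at 1.53 Å at the product end of the path. On this distance, the blind forecast of 2.15 Å for C4-C5 at the transition state came out 0.13 Å too short, which counts as a hit.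

How far have the bonds come at that point? A word on conventions is needed here: the bond orders are of Wiberg's kind, in the IAO basis and the charges are IAO charges, at B3LYP-D3(BJ)/def2-SVP. The new bond shows a C4-C5 bond order of 0.41 at the transition state. The two bonds on their way to double bonds show a C3-C2 bond order of 1.44 and a C9-C6 bond order of 1.40. The three original double bonds show a C4-C3 bond order of 1.48, a C2-C9 bond order of 1.40 and a C6-C5 bond order of 1.48. Along the path, C4-C5 has made 41% of its change in bond order, and the path has a single stage. The blind forecast that the transition state would be central holds: the transition state is central.

Do the chain ends take up charge on the way? The analysis finds C4 with a charge of -0.28 e at the reactant end of the path and C5 with a charge of -0.28 e. At the saddle point it finds C4 with a charge of -0.27 e at the transition state and C5 with a charge of -0.27 e.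

What remains is the energy. For all that comes next, the level is B3LYP-D3(BJ)/def2-TZVP//B3LYP-D3(BJ)/def2-SVP in the gas phase and the energies are given in electronic energy, unless something else is named; a barrier is counted from the reactant at its lowest located minimum. Across the whole step the calculation gives a -17.1 kcal/mol reaction energy in electronic energy between the separate, relaxed molecules of the two sides at B3LYP-D3(BJ)/def2-TZVP//B3LYP-D3(BJ)/def2-SVP in the gas phase. The climb to the saddle point comes out as a barrier in electronic energy above the reactant at its lowest located minimum at B3LYP-D3(BJ)/def2-TZVP//B3LYP-D3(BJ)/def2-SVP in the gas phase that comes to 27.1 kcal/mol. As to this height, the blind forecast of 32.0 kcal/mol for the barrier in electronic energy above the reactant at its lowest located minimum at B3LYP-D3(BJ)/def2-TZVP//B3LYP-D3(BJ)/def2-SVP in the gas phase came out 4.9 kcal/mol too high.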